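Which bonds have to be made and broken here? Take the reaction as drawn: `CC[C:7](C)=[N+:1]=[N-:5].O=C(C(F)(F)F)[CH:4]=[CH2:2]>>CC[C@@:7]1(C)[N:1]=[N:5][CH2:2][C@@H:4]1C(=O)C(F)(F)F`. The step drawn here, read from left to right, is a 1,3-dipolar cycloaddition of a diazo compound to an alkene.

Start with the list of changes. Two new bonds have to be made, C7-C4 and N5-C2. What has to give way for them? No bond breaks outright, and no atom leaves either molecule. Instead, C7-N1 drops to a single bond, and C4-C2 drops to a single bond. Between N1 and N5 the drawing shows a double bond on both sides of the arrow.

Now look at the two molecules. What is the diazo compound `CC[C:7](C)=[N+:1]=[N-:5]`? It holds a chain of three atoms, C7, N1 and N5, joined by two double bonds, with a formal plus charge on the central N1 and a formal minus charge on the terminal N5. C7 carries a methyl group and an ethyl group and has no hydrogen. And the alkene `[CH2:2]=[CH:4]C(=O)C(F)(F)F`? Its double bond joins C2, a methylene end with two hydrogens, to C4, which carries one hydrogen and a ketone carbonyl. That carbonyl carbon also bears a trifluoromethyl group.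

Which atom meets which? C7, the carbon end of the diazo chain, bonds to C4, and the terminal nitrogen N5 bonds to the methylene end C2. At the saddle point the reacting atoms form a ring of five atoms, and the ketone carbonyl is s-cis to the reacting C4-C2 double bond.

What do you have on the right of the arrow? You have a new five-membered ring with no formal charges left. C7 and C4 are now stereocentres as drawn, C7 with its methyl and ethyl groups, C4 with its hydrogen and its ketone.

Barriers from the complex of the two partners, in electronic energy, in the gas phase, on geometries optimised at B3LYP-D3(BJ)/def2-SVP. From the separated molecules this step's barrier at B3LYP-D3(BJ)/def2-SVP reads -1.8 kcal/mol: the minus sign means that the saddle point lies below them; they first bind to a complex 11.0 kcal/mol below them, and from that complex the barriers here are counted. The depth of the complex is no sharp number here: in a double-zeta basis close partners borrow each other's basis functions, and that lowers both the complex and the transition state by a few kcal/mol against the separated molecules. 9.2 kcal/mol at B3LYP-D3(BJ)/def2-SVP, 9.5 kcal/mol at ωB97M-V/def2-TZVP: this step's barrier moves by +0.3 kcal/mol between the two. The class's own record, 674 steps computed alike: a median move of +2.0 kcal/mol, eight of ten from +1.0 kcal/mol to +3.0 kcal/mol: this step lies under the lower end of that span. In eight of ten or more of these steps the class's median, added to the barrier at B3LYP-D3(BJ)/def2-SVP, gave the barrier at ωB97M-V/def2-TZVP to within 1.0 kcal/mol: on a next step of the class computed alike allow for that much. For this step the sum is 11.2 kcal/mol and the barrier at ωB97M-V/def2-TZVP 9.5 kcal/mol: 1.7 kcal/mol apart, outside the allowance; without the median added the miss is 0.3 kcal/mol; this step is one of the 674 steps counted.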